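What is the barrier of the step `Cl/[CH:8]=[CH:6]/[CH:9]=[CH2:1].N#Cc1cccc([CH:4]=[O:3])c1>>N#Cc1cccc([C@H:4]2[CH2:1][CH:9]=[CH:6][C@@H:8](Cl)[O:3]2)c1`, and which numbers can stand for one and the same saddle point?

C1-C4 and C8-O3 are the two bonds that have to be made. C1 is the methylene end of the diene chain and C4 is the carbonyl carbon of the aldehyde, while C8 is the chlorine-bearing end of the chain and O3 is the carbonyl oxygen. No bond is drawn as breaking outright. C4-O3 drops to a single bond. C1-C9 and C6-C8 drop to single bonds, and C9-C6 rises to a double bond. The product carries a six-membered ring of C1, C9, C6, C8, O3 and C4, with chlorine on C8 and the benzene ring bearing the cyano group on C4. The step drawn here, read from left to right, is a hetero-Diels-Alder reaction of a diene with a heterodienophile. At the transition state the reacting atoms form a ring of six atoms, and its shape is endo.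

That saddle point is one structure, yet its height can be quoted in several ways. How high does it stand above the separated molecules? What happens to that figure when the geometries stay and the level of theory changes? What does a continuum medium do to it? And what reaction energy waits at the far end of the path?

The answer starts from a stated convention: unless something else is named, an energy here is an electronic energy at ωB97M-V/def2-TZVP on geometries from B3LYP-D3(BJ)/def2-SVP in the gas phase and a barrier is counted from the separated molecules. The step has a barrier that comes to 23.0 kcal/mol above the separated molecules, in electronic energy at ωB97M-V/def2-TZVP//B3LYP-D3(BJ)/def2-SVP in the gas phase.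

Now the structures stay frozen and the level of theory alone is exchanged. With the saddle point and the minima on both sides kept as optimised at B3LYP-D3(BJ)/def2-SVP, the barrier in electronic energy above the separated molecules in the gas phase comes to 18.4 kcal/mol at B3LYP-D3(BJ)/def2-SVP, 28.1 kcal/mol at B3LYP/6-31G(d), 15.7 kcal/mol at PBE0-D3(BJ)/def2-SVP, 21.5 kcal/mol at ωB97X-D/def2-SVP and 23.0 kcal/mol at ωB97M-V/def2-TZVP. Three of these levels can also be read as offsets from the level that produced the geometries. Taken in the same order, set against B3LYP-D3(BJ)/def2-SVP, B3LYP/6-31G(d)//B3LYP-D3(BJ)/def2-SVP raises the barrier, counted from the separated molecules, by 9.7 kcal/mol; both barriers are in electronic energy in the gas phase. Next, set against B3LYP-D3(BJ)/def2-SVP, PBE0-D3(BJ)/def2-SVP//B3LYP-D3(BJ)/def2-SVP lowers the barrier, counted from the separated molecules, by 2.7 kcal/mol; both barriers are in electronic energy in the gas phase. Then, set against B3LYP-D3(BJ)/def2-SVP, ωB97X-D/def2-SVP//B3LYP-D3(BJ)/def2-SVP raises the barrier, counted from the separated molecules, by 3.1 kcal/mol; both barriers are in electronic energy in the gas phase.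

The last thing varied is the medium, and four continuum treatments come into play. First, at B3LYP-D3(BJ)/def2-SVP, in electronic energy, a conductor-like polarizable continuum model of acetonitrile in place of the gas phase raises the barrier, counted from the separated molecules, by 1.1 kcal/mol. Second, at B3LYP-D3(BJ)/def2-SVP, in electronic energy, the SMD (solvation model based on density) continuum model of acetonitrile in place of the gas phase moves the barrier, counted from the separated molecules, by 0.8 kcal/mol: the two values count as about the same. Third, at B3LYP-D3(BJ)/def2-SVP, in electronic energy, a conductor-like polarizable continuum model of toluene in place of the gas phase moves the barrier, counted from the separated molecules, by 0.6 kcal/mol: the two values count as about the same. Fourth, at B3LYP-D3(BJ)/def2-SVP, in electronic energy, the SMD (solvation model based on density) continuum model of toluene in place of the gas phase moves the barrier, counted from the separated molecules, by 0.8 kcal/mol: the two values count as about the same.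

Where does the step lead once the saddle point is passed? The path has a -21.3 kcal/mol reaction energy between the minima at the two ends of the path, in electronic energy at B3LYP-D3(BJ)/def2-SVP in the gas phase. The step shows a -24.0 kcal/mol reaction energy between the minima at the two ends of the path, in electronic energy at ωB97M-V/def2-TZVP//B3LYP-D3(BJ)/def2-SVP in the gas phase.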